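Read off the drawn structures, `CC(O)(C[CH2:8]C)[CH:5]=[O:9]>>CC1(O)C[CH:8](C)[CH:5]1[OH:9]` turns an open-chain aldehyde, which carries a tertiary hydroxyl group next to the formyl carbon, into a four-membered carbocycle with two hydroxyl groups. C8-C5 forms, O9-H8 forms and C8-H8 breaks, while the carbonyl bond C5-O9 drops to a single bond.

The IAO charges on the named atoms, at B3LYP-D3(BJ)/def2-SVP, in e, each at the reactant end of the path, at the transition state and at the product end: C8 -0.23, -0.20, -0.11; H8 0.14, 0.38, 0.35; O9 -0.38, -0.62, -0.52; C5 0.25, 0.16, 0.07. O9 is the carbonyl oxygen of the aldehyde group and ends as the oxygen of the new hydroxyl group on the ring; on the way to the transition state O9 has become more negative by 0.24 e: the largest such shift among the named atoms. H8 starts on the methylene carbon that stands next to the terminal methyl group of the propyl chain, and in the product it is bound to oxygen; on the way to the transition state H8 has become more positive by 0.24 e: the largest such shift among the named atoms.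

Again reactant end, transition state, product end of the path: the Wiberg orders (IAO basis, at B3LYP-D3(BJ)/def2-SVP) of the bonds that change: C8-C5 0.00, 0.52, 0.97; O9-H8 0.00, 0.25, 0.86; C8-H8 0.94, 0.22, 0.00; C5-O9 1.90, 1.10, 0.97. The reacting atoms C8, H8, O9 and C5 form a ring of four atoms at the transition state, in which the hydrogen lies between its carbon and the carbonyl oxygen. In the calculation, among the bonds that form or break the one furthest along at the transition state is C8-H8, which breaks, at 76% of its change in bond order; the one least far along is O9-H8, which forms, at 28%. Over the bonds that form or break (C8-C5, O9-H8 and C8-H8), and not over those that only change their order, the synchronicity at the transition state comes to 0.77; at 1 all of them would have gone through the same share of their change in bond order. Reactant end of the path, transition state, product end: in that order, the sum of the Wiberg orders of the changing bonds that end at one atom: O9 (O9-H8 and C5-O9): 1.90, 1.35, 1.83, the transition state's the lowest of the three; H8 (O9-H8 and C8-H8): 0.94, 0.47, 0.86, the transition state's the lowest of the three. For this ring closure of the aldehyde carbon C5 onto the chain carbon C8, the calculation gives an 83.2 kcal/mol barrier in electronic energy above the minimum at the reactant end of the path at ωB97M-V/def2-TZVP//B3LYP-D3(BJ)/def2-SVP in the gas phase.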